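Student: My isoxazole closes to a bicyclic isomer; how far, and which way, is its barrier corrected, and what margin do I keep on a further step of this sort?

Tutor: Begin with what the drawing shows, `C[c:1]1[n:2]o[c:7](N)[c:6]1C>>C[C:1]1=[C:6](C)[C@:7]2(N)O[N:2]12`: an amino group sits on C7, a methyl group on C6 next to it, and a second methyl group on C1. The steps classed with this one are steps that start from one molecule, taken from two public data sets and computed anew; they share one pattern of bonds with it: a carbon-nitrogen bond forms, an aromatic carbon-carbon bond becomes a double bond, an aromatic carbon-carbon bond becomes a single bond, an aromatic carbon-nitrogen bond becomes a single bond, an aromatic carbon-oxygen bond becomes a single bond and an aromatic nitrogen-oxygen bond becomes a single bond. Membership goes by the changing bonds and by which of them share an atom, not by what else the molecule bears; the largest member has 10 non-hydrogen atoms.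

The reactant is an isoxazole: an aromatic five-membered ring that runs from C1 through N2, the ring oxygen, C7 and C6 back to C1. N2 and C7 both stand beside the ring oxygen and share no bond as drawn. C7-N2 forms, across the ring. C7-C6 drops to a single bond, C1-N2 drops to a single bond, and C1-C6 rises to a double bond. The product `C[C:1]1=[C:6](C)[C@:7]2(N)O[N:2]12` is a neutral bicyclic isomer: the new bond is shared by a three-membered ring of C7, the oxygen and N2 and a four-membered ring of C7, C6, C1 and N2. C7 now bears the amino group, the oxygen, N2 and C6 on four single bonds, and is a stereocentre as drawn. N2 bears three single bonds, to C1, C7 and the oxygen. C1 and C6 each bear a methyl group, one at either end of the new double bond.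

Both barriers count from the minimum at the reactant end of the path, at B3LYP-D3(BJ)/def2-SVP in the gas phase, with geometries and harmonic frequencies of that level; in this class one molecule passes through the saddle point. A barrier with zero-point energy is the electronic barrier plus the change in the energy that vibrations retain at absolute zero. A correction of -2.4 kcal/mol leads from this step's barrier of 79.3 kcal/mol in electronic energy to 76.9 kcal/mol with zero-point energy. Over 32 counted steps of the class: a median correction of -3.2 kcal/mol, -3.6 kcal/mol to -2.5 kcal/mol for four in five; this step's correction lies over that range. For a further step of the class: its electronic barrier less 3.2 kcal/mol, margin 0.7 kcal/mol: enough in at least four of five counted steps. Here: 76.1 kcal/mol with the median correction, 76.9 kcal/mol by the calculation: 0.8 kcal/mol apart, outside the margin.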